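In `C[C:8]1=[CH:2]CC[CH:1]=[CH:5]1.c1coc([CH:9]=[O:7])n1>>C[C:8]1=[CH:5][C@@H:1]2CC[C@H:2]1[C@H:9](c1ncco1)[O:7]2` the bonds to account for are C2-C9 and C1-O7, and both form. Nothing breaks outright: C2-C8 and C5-C1 drop to single bonds, C8-C5 rises to a double bond, and C9-O7 drops to a single bond.

As drawn, from left to right, this step is a hetero-Diels-Alder reaction of a diene with a heterodienophile.

What stands on the reacting atoms? Partner A is `C[C:8]1=[CH:2]CC[CH:1]=[CH:5]1`, which bears C1, C2, C5 and C8, and partner B is `[O:7]=[CH:9]c1ncco1`, which bears O7 and C9. Partner A is a six-membered ring in which C8 carries a methyl group, and C1 and C2 are each joined to a ring methylene. C9 carries a hydrogen and a five-membered ring holding oxygen and nitrogen.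

Which partner hands electrons to the other? The frontier orbitals open the matter, with the HOMO of partner A at -5.7 eV at B3LYP-D3(BJ)/def2-SVP and the LUMO of partner B at -2.3 eV at B3LYP-D3(BJ)/def2-SVP. The gap from the HOMO of partner B to the LUMO of partner A at B3LYP-D3(BJ)/def2-SVP, 6.9 eV, is larger than the gap from the HOMO of partner A to the LUMO of partner B at B3LYP-D3(BJ)/def2-SVP, 3.4 eV. The bond orders are of Wiberg's kind, in the IAO basis and the charges are IAO charges, at B3LYP-D3(BJ)/def2-SVP. In the calculation, partner A has given up 0.30 e of charge at the transition state, and partner B has taken up 0.30 e of charge at the transition state. Its oxygen appears as O7 with a charge of -0.37 e at the reactant end of the path and O7 with a charge of -0.46 e at the transition state.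

How close are the bonding atoms at the saddle point? There the reacting atoms form a ring of six atoms, and the shape is endo. The optimised structure has 2.07 Å for C2-C9 and 2.03 Å for C1-O7. The product end of the path has a C2-C9 distance of 1.56 Å at the product end of the path and a C1-O7 distance of 1.45 Å.

How far has each new bond come? The bond order of C1-O7 at the transition state, 0.34, is smaller than that of C2-C9, 0.44. C2-C9 has made 46% of its change in bond order at the transition state, and C1-O7 has made 37% of its change in bond order. The computed structure carries a synchronicity of 0.89 at the transition state.

What has become of the drawn double bonds and of C8-C5? Inside partner A the saddle point carries a bond order of 1.40 for C8-C5 at the transition state, a bond order of 1.33 for C2-C8 and a bond order of 1.43 for C5-C1. Partner B has a bond order of 1.41 for C9-O7.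

Where does this point lie between reactant and product? The saddle point is central, and the path has a single stage.

How high is it? Unless something else is named, barriers are counted from the separated molecules and given in electronic energy, in the gas phase, at ωB97M-V/def2-TZVP//B3LYP-D3(BJ)/def2-SVP. The calculation gives a barrier of 17.5 kcal/mol above the separated molecules, in electronic energy at ωB97M-V/def2-TZVP//B3LYP-D3(BJ)/def2-SVP in the gas phase.

And where does the step end? It closes with a -23.8 kcal/mol reaction energy between the separate, relaxed molecules of the two sides, in electronic energy at ωB97M-V/def2-TZVP//B3LYP-D3(BJ)/def2-SVP in the gas phase.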